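Look at the groups around the reacting atoms in this step, as you see them drawn: `CC(=O)c1ccc([C:9]#[N+:1][CH-:7][C:6](C)=[CH2:2])cc1>>CC(=O)c1ccc([C:9]2=[N:1][CH:7]=[C:6](C)[CH2:2]2)cc1`. As drawn, from left to right, this step is a 1,5-electrocyclisation of a C-vinyl nitrile ylide. What sits on C9? You find a para-acetylphenyl group there, and the only other neighbour of C9 is N1, to which it is drawn with a triple bond. N1 carries the formal positive charge. Its other neighbour is C7, a carbon with one hydrogen and the formal negative charge. And what comes next along the chain? You reach C6, which bears a methyl group and is double-bonded to C2, a methylene end with two hydrogens. Which bond has to form? The answer is C9-C2, which joins the two ends of this chain. In the same step, C6-C2 drops to a single bond and C7-C6 rises to a double bond. C9-N1, triple in the reactant, is drawn double in the product. What is new in that product, `CC(=O)c1ccc([C:9]2=[N:1][CH:7]=[C:6](C)[CH2:2]2)cc1`? You now have an uncharged five-membered ring of C9, N1, C7, C6 and C2, in which C9 bears the para-acetylphenyl group and the new bond to C2, and C2 is a ring methylene between C9 and C6. Counted from the reactant at its lowest located minimum: electronic energies, gas phase, geometries from B3LYP-D3(BJ)/def2-SVP throughout. From M06-2X/def2-TZVP to ωB97M-V/def2-TZVP this step's barrier goes from 13.5 kcal/mol to 10.6 kcal/mol: by -2.9 kcal/mol. The moves of 145 steps computed alike in its class have the median -3.0 kcal/mol; between -3.4 kcal/mol and -2.6 kcal/mol fall eight of ten moves: this step lies inside that span. The rule to carry over to a next step of this class computed alike: barrier at M06-2X/def2-TZVP plus the class's median gives the barrier at ωB97M-V/def2-TZVP, within 0.4 kcal/mol for eight of ten or more of the steps counted. Before anything is added, this step's two barriers stand 2.9 kcal/mol apart; once the median is added the distance is 0.1 kcal/mol (the sum: 10.5 kcal/mol): within the allowance. This step is itself among the 145 steps counted.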